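`n1c2n[c:4]([c:1](-[c:2]3[cH:8]ccc([c:10]3[F:7])F)[c:9]([NH:6]CC(C)C)c2ncc1)[F:5]`

The core of this molecule is a pyridine ring fused along one edge to a pyrazine ring, and a difluorophenyl ring hangs from C1 of the pyridine ring by a single bond: `n1c2n[c:4]([c:1](-[c:2]3[cH:8]ccc([c:10]3[F:7])F)[c:9]([NH:6]CC(C)C)c2ncc1)[F:5]`. An isobutyl arm reaches out from N6, the amino nitrogen on C9. The moving part is the phenyl ring, turning about C1-C2. What happens here is a biaryl-type turn through the plane. Of the four atoms beside the axis, C9 bears a nitrogen substituent, C4 bears a fluorine, C10 bears a fluorine and C8 bears a hydrogen. Going through the plane brings C9 past C8 and C4 past C10.

The forecaster, working from the drawing alone, saw fluorine and the amino nitrogen pressing on the axis, with only H8 left as an easy neighbour. It judged that the start ought to be strongly twisted yet short of perpendicular, as fluorine is small and the uneven flanks let the ring lean away from the amino side and keep a little conjugation. In the flat form it pictured F5 and F7 pressed together, a contact both steric and electrostatic, with two negative atoms facing each other and the next ring fluorine buttressing F7. On the other side it had the amino group held near the plane of the electron-poor ring, its alkyl arm turned toward the pyrazine nitrogen and its hydrogen facing H8, a mild contact that some pyramidalisation at nitrogen could ease. It therefore laid most of the barrier on the fluorine pair, a smaller share on the amino contact, and supposed that splaying of the ring bonds would soften both. It settled on a moderate barrier, the sort it thought normal for a biaryl with small groups on its flanks.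

Both energies and geometries were obtained with OrbMol v2 (a neural network potential). At the top the twist of one ring against the other comes to 4°; it is about 65° at the outset and about 65° at the finish. On the twist at the start the forecaster said 60°, which is about 5° too narrow. At the top the torsion C9-C1-C2-C10 comes to 175°. Where C9 passes C8, the nearest approach is N6···H8 at 2.13 Å. Where C4 passes C10, F5···F7 closes to 2.33 Å at the top. At the outset the angle C9-C1-C2 is 125°, at the top 124°, at the finish 124°. C1-C2 comes to 1.50 Å at the top, against 1.48 Å at the outset and 1.48 Å at the finish. The potential imitates ωB97M-V in def2-TZVPD.

The energies come next. Barriers count from the starting minimum, as gas-phase electronic energy, where nothing else is named. The passage costs an 18.9 kcal/mol barrier in electronic energy. A single initial conformer underlies the barrier. The thermal treatment gives a barrier of 20.1 kcal/mol in free energy at 298 K, low modes treated after Grimme. The guess for the barrier in electronic energy, 13.0 kcal/mol, lay 5.9 kcal/mol too low. End minus start is 0.2 kcal/mol in electronic energy, too little to call one the lower, and the free energy of the step at 298 K comes to 0.0 kcal/mol. Only this passage was computed, not the one that brings C9 past C10.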